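The forecaster had only the drawn structures, the list of bonds that change, the level and the medium; no energy, length or bond order of the calculation was available to it. The structures themselves say a good deal. To name the two molecules, partner A is `[H]/[O+]=[CH:1]/[NH:5][O-:7]`, which bears C1, N5 and O7, and partner B is `[H][H]`, which bears Ha and Hb. In partner A a protonated oxygen is drawn with a double bond to C1 and carries the positive formal charge. C1 is joined to N5, and N5 bears O7, which carries the negative formal charge. Partner B consists of two hydrogen atoms and one bond. The whole step is written `[H]/[O+]=[CH:1]/[NH:5][O-:7].[H][H]>>O[CH2:1][NH:5][OH:7]`. In it O7-Hb forms, C1-Ha forms and Ha-Hb breaks, and the product `O[CH2:1][NH:5][OH:7]` is drawn without formal charges. The reacting atoms C1, N5, O7, Hb and Ha close a ring of five atoms at the transition state.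

From this picture the forecaster reasoned that the positive charge beside C1 should make that carbon a good acceptor for a hydride-like Ha. It reasoned that the negatively charged O7 should take up Hb as a proton. The forecaster thought that such an acid and base pair acting jointly on the hydrogen molecule should keep the barrier well below that of a nonpolar hydrogenation. It expected the strength of the bond between the two hydrogen atoms to leave a real climb all the same. The forecaster argued that the loss of the charge separation should make the step strongly downhill, and that the transition state should therefore come early. An early transition state was expected to show Ha-Hb only slightly stretched and C1-Ha still long.

The geometry comes before the energy. According to the calculation, the path has a single stage. The saddle point found by the calculation has lengths of 1.34 Å for O7-Hb and 1.75 Å for C1-Ha and 0.98 Å for Ha-Hb at the transition state. For reference, the ends of the path show Ha-Hb measuring 0.77 Å at the reactant end of the path and C1-Ha measuring 1.12 Å at the product end of the path. How far each bond has changed is a matter of bond orders, and here charges are IAO charges and bond orders are Wiberg bond orders in the IAO basis, at B3LYP-D3(BJ)/def2-SVP. By this count, Ha-Hb has made 47% of its change in bond order at the transition state, and O7-Hb has made 45% of its change in bond order. For the carbon end of the ring, C1-Ha has made 34% of its change in bond order. The calculation adds that on average the three forming and breaking bonds stand at 42% of their change in bond order. The polarisation of the hydrogen molecule can be read from its two atoms, for which the calculation gives a charge of -0.15 e on Ha and a charge of 0.13 e on Hb.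

The height of the saddle point remains. For the energies, the level is M06-2X/def2-TZVP//B3LYP-D3(BJ)/def2-SVP in the gas phase and the energies are given in electronic energy, unless something else is named; a barrier is counted from the separated molecules. The calculation gives a barrier of 26.8 kcal/mol in electronic energy above the separated molecules at M06-2X/def2-TZVP//B3LYP-D3(BJ)/def2-SVP in the gas phase. The same geometry was also evaluated with other functionals, and on this one geometry the barrier in electronic energy above the separated molecules in the gas phase comes to 21.2 kcal/mol at B3LYP-D3(BJ)/def2-SVP, 24.4 kcal/mol at ωB97M-V/def2-TZVP and 26.8 kcal/mol at M06-2X/def2-TZVP.

The guesses can now be taken one by one. On the breaking bond: the blind forecast of 0.92 Å for Ha-Hb at the transition state came out 0.06 Å too short, which counts as a hit. On the bond to carbon: the forecast of 1.50 Å for C1-Ha came out 0.25 Å too short. On the place of the saddle point along the path: the blind forecast that the transition state would be early does not hold: the transition state is central. On the energy: the blind forecast of 15.0 kcal/mol for the barrier in electronic energy above the separated molecules at M06-2X/def2-TZVP//B3LYP-D3(BJ)/def2-SVP in the gas phase came out 11.8 kcal/mol too low.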